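`C[CH:6]([CH3:1])[S@@:9](C)=[N:4]C(=O)c1cccnc1`

Notes to self. S9 carries a methyl group, C6, and a double bond to N4. N4 bears an acyl group whose carbonyl carbon sits on a pyridine ring. C6 is the central carbon of an isopropyl group, and C1 is one of its two methyl carbons, bearing H1.

The step as drawn: `C[CH:6]([CH3:1])[S@@:9](C)=[N:4]C(=O)c1cccnc1>>C[CH:6]=[CH2:1].C[S:9][NH:4]C(=O)c1cccnc1`. H1-N4 forms, H1-C1 and C6-S9 break, C1-C6 rises to a double bond, and N4-S9 drops to a single bond.

The step drawn here, read from left to right, is a syn elimination of a sulfilimine over five centres, the nitrogen taking the beta hydrogen, giving an alkene and a sulfenamide.

From the structures alone, the forecaster reasoned that N4 should carry partial negative charge and serve as an internal base. It reasoned that the acyl group should reduce that basicity somewhat. It thought the extra methyl on C6 should help by stabilizing the developing double bond. The forecaster argued that N4 should still be a better internal base than a sulfoxide oxygen. The barrier should then sit somewhat below that of comparable sulfoxides. The forecaster pictured H1 moving to N4 across five centres as C6-S9 loosened. The forecaster expected H1-C1 to change before H1-N4. The transition state should be central, with H1 in mid-transfer. It expected a single transition state and a direct run down to the two products in one stage.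

Conventions first: unless something else is named, barriers are counted from the minimum at the reactant end of the path and given in electronic energy, in the gas phase, at B3LYP-D3(BJ)/def2-SVP. For the bonds, by bond order is meant the Wiberg bond order in the IAO basis, by charge the IAO charge.

Where does the transition state lie? The transition state comes at 62% of the stretch of the path in which the bonds change. Look at H1-N4, H1-C1 and C6-S9 at this point: once 62% of the stretch of the path in which the bonds change lies behind, the electronic energy at B3LYP-D3(BJ)/def2-SVP in the gas phase has come to 23.0 kcal/mol above the minimum at the reactant end of the path; H1-N4 measures 1.42 Å (bond order 0.35), H1-C1 measures 1.28 Å (0.54), C6-S9 measures 2.45 Å (0.41). For the position, the blind forecast that the transition state would be central holds: judged by how far the bond changes have come at the transition state, 46% on average (under 40% early, over 60% late), the transition state is central; the per cent of the stretch says where it lies on the way, which is another measure.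

Do H1-C1 and H1-N4 change together or one after the other? The blind forecast that H1-C1 would change before H1-N4 along the path does not hold: along the path H1-C1 and H1-N4 change together. H1-C1 reaches half of its change at 63% of the stretch of the path in which the bonds change, and H1-N4 reaches half of its change at 64% of that stretch. At the transition state, H1-C1 and H1-N4 are about equally far along.

How high is that saddle point? The climb comes out as a 34.4 kcal/mol barrier at ωB97M-V/def2-TZVP//B3LYP-D3(BJ)/def2-SVP in the gas phase, in electronic energy, above the minimum at the reactant end of the path. The path's own profile has a 23.0 kcal/mol barrier at B3LYP-D3(BJ)/def2-SVP in the gas phase, in electronic energy, above the minimum at the reactant end of the path. The blind forecast of 26.0 kcal/mol for the barrier in electronic energy above the minimum at the reactant end of the path at B3LYP-D3(BJ)/def2-SVP in the gas phase turned out 3.0 kcal/mol too high.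

Again H1-N4, H1-C1 and C6-S9: once 100% of the stretch of the path in which the bonds change lies behind, the electronic energy at B3LYP-D3(BJ)/def2-SVP in the gas phase has come to 1.9 kcal/mol above the minimum at the reactant end of the path; H1-N4 measures 1.03 Å (bond order 0.83), H1-C1 measures 1.97 Å (0.06), C6-S9 measures 2.78 Å (0.07). The point at 100% of that stretch is not the path's end: its energy stands 8.7 kcal/mol above the minimum at the product end of the path. The whole step has a reaction energy of -6.8 kcal/mol at B3LYP-D3(BJ)/def2-SVP in the gas phase, in electronic energy, between the minima at the two ends of the path.

How many stages does the path have? The blind forecast that the path would run in one stage holds: the path has a single stage.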